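Which bonds have to be made and which are lost in `C/[N:5]=[N+:3](\C)[N-:4]C(=O)C(F)(F)F.C/[CH:2]=[CH:8]/OC(F)(F)F>>C[N:5]1[N:3](C)[N:4](C(=O)C(F)(F)F)[C@@H:2](C)[C@@H:8]1OC(F)(F)F`?

N5-C8 and N4-C2 are the two bonds that have to be made, and the labels tell you where to look for them. The step drawn here, read from left to right, is a 1,3-dipolar cycloaddition of an azimine to an alkene.

Let us take the left side atom by atom. The azimine `C/[N:5]=[N+:3](\C)[N-:4]C(=O)C(F)(F)F` is an open chain of three nitrogen atoms. N5 carries a methyl group and is joined by a double bond to N3, which carries a second methyl group and the formal positive charge. N4, at the other end of the chain, carries the formal negative charge and a trifluoroacetyl group. The alkene `C/[CH:2]=[CH:8]/OC(F)(F)F` is drawn trans. Its carbon C2 bears a methyl group and one hydrogen, and its carbon C8 bears a trifluoromethoxy group, attached through oxygen, and one hydrogen.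

Now the right side. The product `C[C@H:2]1[C@H:8](OC(F)(F)F)[N:5](C)[N:3](C)[N:4]1C(=O)C(F)(F)F` is a saturated five-membered ring of three nitrogen atoms and two carbon atoms, and it is neutral, with no formal charges. Round the ring, N5 is bonded to N3, N3 to N4, N4 to C2, C2 to C8 and C8 to N5.

What is lost, then? No bond is lost outright, but two double bonds are gone: N5-N3 drops to a single bond, and C8-C2 drops to a single bond. In the product, C2 and C8 are both stereocentres, and each of them carries a ring nitrogen.

Electronic energies in the gas phase are used throughout; both levels are run on one set of geometries, from B3LYP-D3(BJ)/def2-SVP; a reaction energy is the difference between the separate, relaxed molecules of the two sides. For this step the calculation gives a reaction energy of -39.6 kcal/mol at B3LYP/def2-SVP and of -50.2 kcal/mol at B3LYP-D3(BJ)/def2-SVP: the reaction energy shifts by -10.6 kcal/mol. In this class, with 232 steps counted, the median shift is -9.4 kcal/mol, with eight of ten between -10.9 kcal/mol and -7.8 kcal/mol; this step, one of those counted, lies inside that span. As to a further step of the class, take 9.4 kcal/mol off its reaction energy at B3LYP/def2-SVP to estimate the one at B3LYP-D3(BJ)/def2-SVP, with a margin of 1.6 kcal/mol, that span's farthest reach from its median; the margin tells how well the one level can stand in for the other in this class, not how accurate either is. For this step the rule yields -39.6 kcal/mol less 9.4 kcal/mol, that is -49.0 kcal/mol; the calculation at B3LYP-D3(BJ)/def2-SVP has -50.2 kcal/mol, a gap of 1.2 kcal/mol, inside the margin.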